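Two bonds have to be made in `Clc1cccc([N:4]=[N+:3]=[N-:5])c1.N#CC[CH:7]=[CH2:8]>>N#CC[C@@H:7]1[N:4](c2cccc(Cl)c2)[N:3]=[N:5][CH2:8]1`: N4-C7 and N5-C8. No bond breaks as drawn. N4-N3 drops to a single bond, and C7-C8 drops to a single bond.

The step drawn here, read from left to right, is a 1,3-dipolar cycloaddition of an azide to an alkene.

Which atoms end up joined? N4 carries the chlorinated aryl ring, C7 carries the side chain with the cyano group, and C8 is the methylene end of the alkene. The drawing joins N4 to C7 and N5 to C8, and N3 stays between the two azide ends. The product ring as drawn has five atoms: C7, N4, N3, N5 and C8.

What does the path between the two sides pass through? The calculation locates a saddle point at which the reacting atoms form a ring of five atoms. This saddle point and the minima on both sides were optimised at B3LYP-D3(BJ)/def2-SVP.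

How high does that saddle point lie? The level is B3LYP-D3(BJ)/def2-SVP in the gas phase, the energies are given in electronic energy and a barrier is counted from the separated molecules, unless something else is named. The climb to it comes out as a barrier of 11.8 kcal/mol above the separated molecules, in electronic energy at B3LYP-D3(BJ)/def2-SVP in the gas phase. For the two ends of the step, the computed figure is a -28.3 kcal/mol reaction energy between the separate, relaxed molecules of the two sides, in electronic energy at B3LYP-D3(BJ)/def2-SVP in the gas phase.

How high is the saddle point at M06-2X/6-31G(d)? Single points yield a barrier of 14.8 kcal/mol above the separated molecules, in electronic energy at M06-2X/6-31G(d)//B3LYP-D3(BJ)/def2-SVP in the gas phase. The two ends of the step now stand at a -35.4 kcal/mol reaction energy between the separate, relaxed molecules of the two sides, in electronic energy at M06-2X/6-31G(d)//B3LYP-D3(BJ)/def2-SVP in the gas phase. Set against B3LYP-D3(BJ)/def2-SVP, M06-2X/6-31G(d)//B3LYP-D3(BJ)/def2-SVP raises the barrier, counted from the separated molecules, by 3.0 kcal/mol; both barriers are in electronic energy in the gas phase.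

And at M06-2X/6-311+G(d,p)? With single points again, the saddle point here comes to a barrier of 16.7 kcal/mol above the separated molecules, in electronic energy at M06-2X/6-311+G(d,p)//B3LYP-D3(BJ)/def2-SVP in the gas phase. For the two ends, this round of single points yields a -31.6 kcal/mol reaction energy between the separate, relaxed molecules of the two sides, in electronic energy at M06-2X/6-311+G(d,p)//B3LYP-D3(BJ)/def2-SVP in the gas phase. Set against B3LYP-D3(BJ)/def2-SVP, M06-2X/6-311+G(d,p)//B3LYP-D3(BJ)/def2-SVP raises the barrier, counted from the separated molecules, by 4.9 kcal/mol; both barriers are in electronic energy in the gas phase.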